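`ClC(Cl)(Cl)[C:4]([O:7][C@H:8](c1cccnc1)[CH:9]=[CH2:2])=[NH:3]`

Notes to self, the bonds to track: N3-C2 has to be made and O7-C8 has to be broken in `ClC(Cl)(Cl)[C:4]([O:7][C@H:8](c1cccnc1)[CH:9]=[CH2:2])=[NH:3]>>ClC(Cl)(Cl)[C:4](=[O:7])[NH:3][CH2:2]/[CH:9]=[CH:8]/c1cccnc1`. As drawn, from left to right, this step is a [3,3]-sigmatropic rearrangement of an allylic imidate to an amide (the Overman type).

Left side first, the reactant `[CH2:2]=[CH:9][C@H:8]([O:7][C:4](=[NH:3])C(Cl)(Cl)Cl)c1cccnc1`. C4 is the imidate carbon: it carries a trichloromethyl group, a double bond to N3 and a single bond to O7. N3 bears one hydrogen. O7 is bonded to C8, a stereocentre as drawn, and C8 carries one hydrogen, a pyridine ring and C9. The ring is attached through the carbon meta to the ring nitrogen. C9 bears one hydrogen and is double-bonded to C2, the terminal methylene carbon of the allylic chain.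

Right side, the product `[O:7]=[C:4]([NH:3][CH2:2]/[CH:9]=[CH:8]/c1cccnc1)C(Cl)(Cl)Cl`, an amide. N3 is now bonded to C2, which links it to the carbon chain, and O7 has no bond to C8. C4-O7 rises to a double bond, making O7 the carbonyl oxygen on C4, and the trichloromethyl group sits on that carbonyl carbon. N3-C4 drops to a single bond. Along the chain, C8-C9 rises to a double bond and C9-C2 drops to a single bond. C2 is a methylene carbon between N3 and C9. The new alkene is drawn trans, with C2 on one end and the pyridine ring on the other, and C8 is no longer a stereocentre.

The geometries come from B3LYP-D3(BJ)/def2-SVP and stay the same at both levels; a reaction energy is the difference between the reactant and the product, each at its lowest located minimum; electronic energies in the gas phase are used throughout. At B3LYP-D3(BJ)/def2-SVP this step's reaction energy is -24.3 kcal/mol; at ωB97M-V/def2-TZVP it is -19.3 kcal/mol; the shift is +5.0 kcal/mol. Over 279 counted steps of this class, shifts run from +0.6 kcal/mol to +4.7 kcal/mol in eight cases of ten, with a median of +2.6 kcal/mol; this step, one of those counted, lies over that span. As to a further step of the class, the class's rule gives that step's reaction energy at ωB97M-V/def2-TZVP as the one at B3LYP-D3(BJ)/def2-SVP plus 2.6 kcal/mol, allowing 2.1 kcal/mol (how far that span reaches from its median); that margin is on the change of level alone. Applied to this step, the rule turns -24.3 kcal/mol into -21.7 kcal/mol (plus 2.6 kcal/mol); the value computed at ωB97M-V/def2-TZVP is -19.3 kcal/mol, a gap of 2.4 kcal/mol, outside the margin.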